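`c1(ccc(nc1)Oc1ccc(cc1)O[C:4](=[O:7])[N:5]1[CH2:1][CH2:8][CH2:9][CH2:6][C@H:3]1[CH3:2])C(F)(F)F`

A methyl group, C2, hangs on C3, and beside it the ring nitrogen N5 carries the carbonyl carbon C4, which holds O7 by a double bond. The whole molecule is `c1(ccc(nc1)Oc1ccc(cc1)O[C:4](=[O:7])[N:5]1[CH2:1][CH2:8][CH2:9][CH2:6][C@H:3]1[CH3:2])C(F)(F)F`. Past C4 an ether oxygen leads to a benzene ring, and from the opposite side of that ring a second ether oxygen leads to a pyridine carrying a trifluoromethyl group. For these notes that long tail just rides along. No bond forms or breaks: this is a piperidine ring leaving its chair. The ring runs N5-C3-C6-C9-C8-C1 and closes back on N5; C3 is its one stereocentre, and C1, C6, C8 and C9 are plain methylene groups. A neural network potential named OrbMol v2 provided the geometries and energies.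

Questions from the drawing: which way does C2 point in the starting chair, and is that chair the lower of the two? Where does the ring go from there, and how deep does its pucker get? Does N5 stay pyramidal or open out, and how well does the carbamate unit on N5 hold its plane along the way?

The chair is the one in which C2 on C3 is axial. Whether this chair is the lower of the two was not computed. From the chair the ring moves to a twist-boat. The total pucker of the ring moves from 0.54 Å through 0.59 Å at the transition state to 0.73 Å. The angle sum at N5 goes from about 355° in the chair to 358° in the transition structure and to about 360° in the twist-boat. At the saddle point the departure from flat about N5-C4 comes to about 5°.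

The potential was trained to match ωB97M-V in def2-TZVPD. On to the energies along this path. Gas-phase electronic energy is meant, counted from the starting minimum. Leaving the chair takes a climb of 7.5 kcal/mol to the saddle point. The path was traced from a single starting conformer. Counted from the start, the final form is 3.2 kcal/mol higher. The twist-boat then faces a barrier of 4.3 kcal/mol for the way back. This is the first leg of a ring inversion; the way on to the other chair was not computed.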